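`C[C:4](C)=[N+:2]=[N-:8].CC(=O)[C:6](C)=[CH2:5]`

Every bond to be made or broken runs between the labelled atoms C4, C5, C6, N2 and N8 of `C[C:4](C)=[N+:2]=[N-:8].CC(=O)[C:6](C)=[CH2:5]>>CC(=O)[C@:6]1(C)[N:8]=[N:2][C:4](C)(C)[CH2:5]1`. The step drawn here, read from left to right, is a 1,3-dipolar cycloaddition of a diazo compound to an alkene. The diazo compound is `C[C:4](C)=[N+:2]=[N-:8]`: C4 carries two methyl groups and a double bond to N2, N2 bears the formal positive charge, and the terminal N8 bears the formal negative charge. The alkene is `[CH2:5]=[C:6](C)C(C)=O`: C5 is a methylene end, double-bonded to C6, and C6 carries a methyl group and an acetyl group. The product, `CC(=O)[C@@:6]1(C)[CH2:5][C:4](C)(C)[N:2]=[N:8]1`, is a neutral five-membered ring of C6, N8, N2, C4 and C5, with a double bond between N2 and N8. C4-C5 is a new bond, joining the diazo carbon to the methylene end of the alkene. N8-C6 is the other new bond, joining the terminal nitrogen to the alkene carbon that holds the acetyl group. The C4-N2 double bond drops to a single bond, and the C5-C6 double bond drops to a single bond. Both formal charges are gone in the product. C4 now has two methyl groups, N2 and C5 as neighbours. C6 has a methyl group, an acetyl group, N8 and C5 around it, and it is drawn as a stereocentre with one configuration. A reaction energy is the difference between the separate, relaxed molecules of the two sides; only the level of the energy changes: the geometries are those of B3LYP-D3(BJ)/def2-SVP; all energies are electronic energies in the gas phase. From B3LYP-D3(BJ)/def2-SVP to B3LYP-D3(BJ)/def2-TZVP this step's reaction energy goes from -35.3 kcal/mol to -30.7 kcal/mol: a shift of +4.6 kcal/mol. Over 719 counted steps of this class, the median shift is +4.7 kcal/mol, with eight of ten between +3.8 kcal/mol and +6.3 kcal/mol; among those counted, this step lies inside that span. Given a further step of the class, add 4.7 kcal/mol to its reaction energy at B3LYP-D3(BJ)/def2-SVP to estimate the one at B3LYP-D3(BJ)/def2-TZVP, give or take 1.6 kcal/mol, as far as that span reaches from the median; what the margin covers is the shift's spread among the counted steps, not the error of either level. Worked on this step, -35.3 kcal/mol plus 4.7 kcal/mol makes -30.6 kcal/mol; the calculation at B3LYP-D3(BJ)/def2-TZVP has -30.7 kcal/mol; 0.1 kcal/mol apart, inside the margin. With the geometries unchanged, a better level, ωB97M-V/def2-TZVP, gives this step a reaction energy of -42.3 kcal/mol.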